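A: Start with the drawing, `CC[C@H]1C[C@@:3]1([OH:7])[CH3:4]`. C3 is a carbon of a three-membered ring. It carries the hydroxyl group, O7 with H7, and the methyl carbon C4. The neighbouring ring carbon bears an ethyl group.

B: And the products?

A: The ring ketone `CC[C@H]1C[C:3]1=[O:7]` and methane, `[CH4:4]`. The hydroxyl hydrogen ends up on the methyl carbon. C4-H7 forms, O7-H7 breaks, C3-C4 breaks, and C3-O7 rises to a double bond. The reacting atoms C3, C4, H7 and O7 make a ring of four atoms at the transition state.

B: What would one say from the structures alone?

A: A forecaster reasoned that all changes pass through this one four-atom arrangement with no intermediate, so it expected a single stage. The forecaster argued that two bonds must be given up while the new bond to hydrogen would form at an awkward angle. It reasoned that the new carbonyl group should pay back energy, but that a trigonal carbon inside a three-membered ring would be costly. The forecaster judged the ethyl group to be a spectator. On the sequence, it thought the methyl carbon would have to pull away from C3 before the hydroxyl hydrogen moves. The forecaster concluded that the saddle point should be late, since bond breaking was expected to come before the carbonyl group pays back.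

B: Then walk the path. What do your energies and bond orders refer to?

A: Two conventions. For the energies, unless something else is named, an energy here is an electronic energy at B3LYP-D3(BJ)/def2-SVP in the gas phase, and a barrier is counted from the minimum at the reactant end of the path. For the bonds, by bond order is meant the Wiberg bond order in the IAO basis.

B: Where do the four atoms stand near the start of the stretch?

A: Look at the distance from H7 to the methyl carbon and at the two bonds that will be given up: 5% into the stretch of the path in which the bonds change, the electronic energy at B3LYP-D3(BJ)/def2-SVP in the gas phase stands at 41.8 kcal/mol above the minimum at the reactant end of the path; C4-H7 is 1.97 Å long (bond order 0.02), O7-H7 is 0.97 Å long (0.80), C3-C4 is 1.88 Å long (0.91).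

B: How high is the top?

A: The path passes over a barrier of 94.6 kcal/mol in electronic energy above the minimum at the reactant end of the path at B3LYP-D3(BJ)/def2-SVP in the gas phase. A second treatment on the same geometry yields a barrier of 96.4 kcal/mol in electronic energy above the minimum at the reactant end of the path at ωB97M-V/def2-TZVP//B3LYP-D3(BJ)/def2-SVP in the gas phase.

B: And the estimate made from the structures?

A: On the height, the blind forecast of 88.0 kcal/mol for the barrier in electronic energy above the minimum at the reactant end of the path at B3LYP-D3(BJ)/def2-SVP in the gas phase was 6.6 kcal/mol too low.

B: Where on the stretch is that top?

A: In the computed path, the transition state lies at 39% of the stretch of the path in which the bonds change. The blind forecast that the transition state would be late does not hold: judged by how far the bond changes have come, the transition state is central.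

B: Beyond the top, which atom holds H7?

A: Check the same three bonds again: 51% into the stretch of the path in which the bonds change, the electronic energy at B3LYP-D3(BJ)/def2-SVP in the gas phase stands at 87.6 kcal/mol above the minimum at the reactant end of the path; C4-H7 is 1.13 Å long (bond order 0.57), O7-H7 is 1.56 Å long (0.04), C3-C4 is 2.01 Å long (0.24).

B: Does the sequence of the two breaking bonds come out clearly?

A: As to which goes when, the blind forecast that C3-C4 would change before O7-H7 along the path gets no firm call, since the printed numbers point both ways: the lengths near the start put C3-C4 ahead, while the bond orders beyond the top put O7-H7 ahead.

B: And is there any pause on the way to methane and the ketone?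

A: Regarding the shape of the path, the forecast that the path would run in one stage holds: the path has a single stage.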